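`C[N@@+:9](c1cccnc1)([CH2:3][C:7]#[CH:6])[O-:8]`

Student: Which bonds are made and which are lost in this step, and at which atoms?

Tutor: Look at the groups on N9 and next to it in the reaction as drawn: `C[N@@+:9](c1cccnc1)([CH2:3][C:7]#[CH:6])[O-:8]>>C[N:9](c1cccnc1)[O:8][CH:6]=[C:7]=[CH2:3]`. The step drawn here, read from left to right, is a [2,3] shift of propargylamine N-oxides to O-allenyl hydroxylamines.

On the left stands a tertiary amine oxide. Its N9 bears a formal positive charge and four different groups: a methyl group, a pyridine ring bound through a ring carbon, the oxygen O8 with a formal negative charge, and the methylene carbon C3 of a propargyl group. C3 is joined to C7, and C7 holds a triple bond to C6, the alkyne end, which carries one hydrogen. N9 is drawn with a defined configuration.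

On the right stands a neutral hydroxylamine with an allenyl group on O8 and no formal charges. The new bond is C6-O8, which joins the oxygen to the alkyne end. The bond lost is C3-N9, which parts the methylene carbon from the nitrogen. Along the carbon chain, the triple bond C6-C7 drops to a double bond, and C7-C3 rises to a double bond. C3 is now the methylene end of the allene, C7 is its central carbon, and C6 is the end bound to oxygen.

Both reaction energies are taken between the reactant and the product, each at its lowest located minimum, the reactant side's energy being taken off the product side's; the class is one in which one molecule becomes another; the level is B3LYP-D3(BJ)/def2-SVP in the gas phase, for geometries and harmonic frequencies too; 298.15 K, every species an ideal gas at 1 atm; the entropy term means minus the temperature times the entropy of the product side less that of the reactant side, so lost entropy shows as a plus. This step's reaction energy is -26.0 kcal/mol in electronic energy and -27.9 kcal/mol in free energy: a correction of -1.9 kcal/mol. By itself the entropy term is -1.7 kcal/mol: no molecule is gained or lost, so almost none of the free motion becomes vibration, or vibration free motion; the remaining -0.2 kcal/mol of the correction comes from zero-point energy and thermal enthalpy. Leaving the class aside and counting all 17,607 computed steps in which one molecule becomes another, none larger than 26 non-hydrogen atoms, the median correction is +0.1 kcal/mol, four in five from -1.6 kcal/mol to +3.1 kcal/mol; for any such step of a class not counted here the rule by the count of molecules lets the electronic reaction energy stand as the estimate; margin 3.0 kcal/mol. Counting this class alone, 36 steps give a median correction of -1.8 kcal/mol, four in five between -2.7 kcal/mol and -1.6 kcal/mol; this step's own correction lies inside that range. For a further step of the class: take 1.8 kcal/mol off its electronic reaction energy to obtain the one in free energy; margin 0.9 kcal/mol, and at least four in five of the counted corrections lie that near the median; the two margins come from how far the corrections scatter; the error of the level itself is in neither. On this step the rule by the count of molecules adds nothing: -26.0 kcal/mol against -27.9 kcal/mol computed, 1.9 kcal/mol apart, inside the count's margin of 3.0 kcal/mol. By the class's median, -26.0 kcal/mol less 1.8 kcal/mol, the estimate for this step is -27.8 kcal/mol: a gap of 0.1 kcal/mol to the computed -27.9 kcal/mol, inside the class's margin of 0.9 kcal/mol; on this step the class's rule is the closer of the two. For steps of this kind the more reliable ωB97M-V/def2-TZVP puts the electronic reaction energy about 6 kcal/mol higher than B3LYP-D3(BJ)/def2-SVP does, which would make it about -20 kcal/mol for this step.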